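At the reactant end of the path two species lie side by side with every bond still as drawn. One is the methanethiolate anion `C[S-:8]`, in which the formal negative charge sits on the sulfur S8, an atom that carries a single methyl group. The other is `C1CC1[CH2:2][Br:4]`, a three-membered carbon ring bearing a methylene carbon, C2, which in turn holds the bromine Br4. The products are the thioether `C[S:8][CH2:2]C1CC1` and the free bromide ion `[Br-:4]`. Comparing the two sides of the equation shows what must happen: S8-C2 forms and C2-Br4 breaks. The cyclopropyl ring, the methyl group on sulfur and the two hydrogens on the methylene carbon appear unchanged on both sides, and the formal negative charge passes from sulfur to bromine.

Several things are open. Does the exchange at C2 run through an intermediate or in one go? Where on the path does the transition state lie? How high is it, and where does the energy stand once the new bond has closed?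

Two conventions are needed. For the bonds, by bond order is meant the Wiberg bond order in the IAO basis, by charge the IAO charge. For the energies, the level is B3LYP-D3(BJ)/ma-def2-SVP (with p functions on hydrogen) in a conductor-like polarizable continuum model of acetonitrile and the energies are given in electronic energy, unless something else is named; a barrier is counted from the complex of the two partners; the geometries were optimised in that medium too.

On the shape of the profile, the path has a single stage. The place to look at the start of the stretch is C2 and its two partners, the incoming sulfur on one hand and the bromine on the other: 4% into the stretch of the path in which the bonds change, the electronic energy at B3LYP-D3(BJ)/ma-def2-SVP (with p functions on hydrogen) in a conductor-like polarizable continuum model of acetonitrile stands at 4.5 kcal/mol above the complex of the two partners; S8-C2 is 3.23 Å long (bond order 0.05), C2-Br4 is 2.12 Å long (0.83).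

The next thing to locate is the top of the profile. In the calculation, the transition state lies at 33% of the stretch of the path in which the bonds change, and judged by how far the bond changes have come, the transition state is early. The atoms to inspect there are the same three: 33% into the stretch of the path in which the bonds change, the electronic energy at B3LYP-D3(BJ)/ma-def2-SVP (with p functions on hydrogen) in a conductor-like polarizable continuum model of acetonitrile stands at 8.2 kcal/mol above the complex of the two partners; S8-C2 is 2.91 Å long (bond order 0.24), C2-Br4 is 2.44 Å long (0.51). The climb to this point amounts to an 8.2 kcal/mol barrier in electronic energy above the complex of the two partners at B3LYP-D3(BJ)/ma-def2-SVP (with p functions on hydrogen) in a conductor-like polarizable continuum model of acetonitrile. A single-point energy on the same geometries yields a 12.8 kcal/mol barrier in electronic energy above the complex of the two partners at ωB97M-V/def2-TZVP//B3LYP-D3(BJ)/ma-def2-SVP (with p functions on hydrogen) in a conductor-like polarizable continuum model of acetonitrile.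

How far along the stretch does each of the two bonds reach the midpoint of its change? For the new bond, S8-C2 is half changed at 54% of the stretch of the path in which the bonds change. For the old one, C2-Br4 is half changed at 36% of that stretch.

What remains is the product end, where the question is how close sulfur has come to C2, how distant the bromine is, and where the energy stands. The computed path shows that 99% into the stretch of the path in which the bonds change, the electronic energy at B3LYP-D3(BJ)/ma-def2-SVP (with p functions on hydrogen) in a conductor-like polarizable continuum model of acetonitrile stands at 20.2 kcal/mol below the complex of the two partners; S8-C2 is 2.06 Å long (bond order 0.91), C2-Br4 is 3.10 Å long (0.03).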